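`C[C:7]1([O:2]N)[O:6][CH:4]1N`

The bonds C4-O2, C4-O6, C7-O2 and C7-O6 are the ones to account for in `C[C:7]1([O:2]N)[O:6][CH:4]1N>>C[C:7](=[O:6])[CH:4](N)[O:2]N`: which of them are made, and which are broken? This step is classed by the bonds that change in it: a carbon-oxygen bond forms, two carbon-oxygen bonds break and a carbon-oxygen single bond becomes a double bond; the other members are steps that start from one molecule, taken from two public data sets and computed anew, that share this pattern. In the steps of one class the same bonds change and the same ones share an atom; the members have at most 10 non-hydrogen atoms.

The reactant is a neutral epoxide, with a three-membered ring of C7, O6 and C4. O6 is the ring oxygen, bonded to both ring carbons. C7 bears no hydrogen: its two substituents are a methyl group and an aminooxy group, attached through O2, and O2 carries the nitrogen of that group on its other side. C4 bears one hydrogen and an amino group. In the step, the new bond C4-O2 forms, C4-O6 breaks and opens the ring, C7-O2 breaks, and C7-O6 rises to a double bond. At the saddle point the reacting atoms form a ring of four atoms. The product is an open-chain ketone and an isomer of the reactant: C7 is now the carbonyl carbon, with O6 as the carbonyl oxygen, and C4 now bears the aminooxy group through O2 along with its amino group and its hydrogen.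

Measured from the minimum at the reactant end of the path, the two barriers share one level, B3LYP-D3(BJ)/def2-SVP in the gas phase, which also gave geometries and harmonic frequencies; in this class one molecule passes through the saddle point. Vibrations keep half a quantum each even at absolute zero: the zero-point energy; its change on the way to the saddle point goes into the barrier. With zero-point energy the barrier of this step reads 21.3 kcal/mol, in electronic energy 22.7 kcal/mol: they differ by the correction, -1.4 kcal/mol. 110 steps counted for the class: a median correction of -2.7 kcal/mol, four in five between -3.4 kcal/mol and -1.6 kcal/mol; this step's correction lies over that range. Taking 2.7 kcal/mol off the electronic barrier of each of these steps gave the one with zero-point energy to within 1.1 kcal/mol in at least four cases in five: the margin to keep. For this step the median correction gives 20.0 kcal/mol, the computed barrier 21.3 kcal/mol: a gap of 1.3 kcal/mol, outside the margin.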